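`C1CC1/[C:4](=[CH:5]/[CH:6]=[CH2:9])[CH:7]=[CH2:3]>>C1CC1[C:4]1=[CH:7][CH2:3][CH2:9][CH:6]=[CH:5]1`

`CC(=O)c1ccc(/[C:4](=[CH:5]/[CH:6]=[CH2:9])[CH:7]=[CH2:3])cc1>>CC(=O)c1ccc([C:4]2=[CH:7][CH2:3][CH2:9][CH:6]=[CH:5]2)cc1`

The two reactions shown share their class: either one, taken from left to right as drawn, is a 6 pi electrocyclic ring closure.

The single change between the two structures is the group on C4: the cyclopropyl member carries a cyclopropyl ring there, the 4-acetylphenyl member a benzene ring with an acetyl group para to C4. Left-hand side, in each member: an open chain of six carbons, running C3, C7, C4, C5, C6, C9. Right-hand side, in each member: a six-membered carbon ring made of those same atoms, with C3 and C9 now methylene carbons. The bond changes are the same for both members. C9-C3 forms, and this new single bond closes the ring. C7-C3 drops to a single bond, C5-C4 drops to a single bond, and C9-C6 drops to a single bond. C4-C7 rises to a double bond, and C6-C5 rises to a double bond. The group sits directly on C4 on both sides, so it stands on an atom whose bonds change; C4 is a chain atom on the left and a ring atom on the right. C4 is not an end of the new bond: it reaches C3 through C7, and C9 through C5 and C6. In the 4-acetylphenyl member the acetyl group lies further off, across the benzene ring from C4.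

Two reaction energies within 1.0 kcal/mol of each other are too close to call; otherwise the more negative one is named as the lower; the four reaction energies are electronic energies, computed for the gas phase; both reaction energies are defined alike: the difference between the reactant and the product, each at its lowest located minimum, with the left-hand side subtracted; reactants and products keep the structures optimised at B3LYP-D3(BJ)/def2-SVP, at whichever level their energy is computed.

The cyclopropyl member has a reaction energy of -17.2 kcal/mol at B3LYP-D3(BJ)/def2-SVP, the 4-acetylphenyl member one of -18.8 kcal/mol: a difference of 1.6 kcal/mol, and the 4-acetylphenyl member lies lower.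

Taken at ωB97M-V/def2-TZVP, the reaction energy is -19.7 kcal/mol in the cyclopropyl member's case and -21.0 kcal/mol in the 4-acetylphenyl member's; the two differ by 1.3 kcal/mol, with the 4-acetylphenyl member the lower.

The difference, the 4-acetylphenyl member's reaction energy less the cyclopropyl member's, is itself a reaction energy: that of a formal exchange, the 4-acetylphenyl member's reaction run forwards and the cyclopropyl member's run backwards.

From B3LYP-D3(BJ)/def2-SVP to ωB97M-V/def2-TZVP, -2.5 kcal/mol is the shift of the cyclopropyl member's reaction energy and -2.2 kcal/mol that of the 4-acetylphenyl member's; with its sign, the difference is -1.6 kcal/mol before and -1.3 kcal/mol after the change, 0.3 kcal/mol apart.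

For 146 counted pairs from 97 reactions of the class, by size, reaction energies shift by 2.6 kcal/mol in the median and differences change by 0.6 kcal/mol; eight in ten differences change by no more than 1.9 kcal/mol; of 101 pairs with a lower member at B3LYP-D3(BJ)/def2-SVP, that member is still the lower at ωB97M-V/def2-TZVP in 58, the other one in none, and the call is too close in 43; this pair was itself counted for the class.

If a further pair from the class is to be judged, the difference at B3LYP-D3(BJ)/def2-SVP serves as the estimate at ωB97M-V/def2-TZVP, to within 1.9 kcal/mol eight times out of ten; the lower member stays the lower in 58 of 101 pairs that can be ranked; for a single reaction energy the median shift is 2.6 kcal/mol: at least twice a difference's 0.6 kcal/mol; agreement between the two settings is counted; the accuracy of either level is a separate matter.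

This pair: a change of 0.3 kcal/mol in the difference, within the 1.9 kcal/mol that covers eight pairs in ten; and the 4-acetylphenyl member keeps the lower reaction energy from B3LYP-D3(BJ)/def2-SVP to ωB97M-V/def2-TZVP.

How often such an estimate holds was counted on some computed cases of the class; for further cases it may hold less often.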